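In `COC(=O)C[C:5]1=[CH:1][CH2:3]N(C)[CH2:9]1>>COC(=O)C[c:5]1[cH:1][cH:3]n(C)[cH:9]1.[H][H]` the bonds that have to be made and broken are three: H3-H9 forms, H3-C3 breaks and C9-H9 breaks. The step drawn here, read from left to right, is a loss of dihydrogen from a five-membered ring (a 1,4-elimination across the ring).

What is the starting molecule? `COC(=O)C[C:5]1=[CH:1][CH2:3]N(C)[CH2:9]1` is a ring of five atoms, one of them a nitrogen, with one carbon-carbon double bond in the ring. Going round from that double bond, the ring atoms are C5, C1, C3, the nitrogen and C9, and C9 is bonded back to C5. The double bond is C1-C5.

Where do the two departing hydrogens sit? C3 and C9 are the two saturated ring carbons. Each carries two hydrogens as drawn, and each is bonded to the nitrogen. H3 is one of the pair on C3, and H9 is one of the pair on C9. The other hydrogen on each of these carbons stays in place.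

What stands on or next to the reacting atoms? The nitrogen between C3 and C9 bears a methyl group. C5, the ring neighbour of C9, bears a methylene group, and that methylene group carries a methyl ester. C1, the ring neighbour of C3, bears one hydrogen and no other group. The two carbons that give up hydrogen therefore have different neighbours as drawn: C9 stands next to the substituted ring carbon, and C3 next to the unsubstituted one.

What comes out at the other end? Two molecules do. One is `[H][H]`, made of H3 and H9. The other is `COC(=O)C[c:5]1[cH:1][cH:3]n(C)[cH:9]1`, a pyrrole ring that keeps the same five ring atoms, the methyl group on the nitrogen and the ester side chain on C5. C3 and C9 each bear one hydrogen there.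

What happens to the bonds of the ring? C3-C1 rises to a double bond, C5-C9 rises to a double bond, and C1-C5 drops to a single bond. The ring goes from one double bond as drawn to two, with the single bond C1-C5 between them. The two ring bonds to the nitrogen are drawn single on each side of the arrow. All of these changes belong to this one step, in which H3 and H9 start on separate carbons and end bonded to each other.

Counted from the minimum at the reactant end of the path, the energies are electronic, at B3LYP-D3(BJ)/def2-SVP in the gas phase; how far a bond has come is measured by the share made of its change in Wiberg bond order from end to end of the path. 45.9 kcal/mol is the barrier, +3.5 kcal/mol the reaction energy. At the saddle point H3-H9 measures 1.12 Å (bond order 0.39), H3-C3 measures 1.50 Å (bond order 0.48) and C9-H9 measures 1.50 Å (bond order 0.48).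

On the mean the three forming and breaking bonds have come 45% of their way at the saddle point; the 128 steps of its class computed alike show a median of 47%, eight of ten between 45% and 55%: this step lies at the lower edge of that span. Halved at the median of their reaction energies, +10.1 kcal/mol, these steps show a median of 45% at the saddle points of the less uphill half and of 48% in the other half: in this class the bonds have come less far at the saddle points of the less uphill steps; this step is of the less uphill half. Its class beside two others computed alike, in the order of their median reaction energies; each gives that median and the median of how far the bonds have come at the saddle points: a 1,3-dipolar cycloaddition of a nitrile oxide to an alkene, 1,461 steps: -34.6 kcal/mol, 26%; a [2+2] cycloaddition of two ketenes to a cyclobutane-1,3-dione, 68 steps: -27.8 kcal/mol, 39%; this step's class, 128 steps: +10.1 kcal/mol, 47%. At the more reliable ωB97M-V/def2-TZVP the median reaction energy for the 1,3-dipolar cycloaddition of a nitrile oxide to an alkene would be about -45 kcal/mol in place of -34.6 kcal/mol.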